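What could the forecaster see? Only the drawn structures, the list of bonds that change, the method and the question. No energy, no length, no geometry of any saddle point. I start from the same place.

Partner A is `[H]/[N:5]=[O+:3]/[NH-:8]`, which bears O3, N5 and N8, and partner B is `[OH2:4]`, which bears H4 and O4. As drawn, partner A is a chain of nitrogen, oxygen, nitrogen. The middle oxygen O3 bears a formal positive charge. The end nitrogen N8 bears a formal negative charge. The product is `[NH2:5][O:3][NH:8][OH:4]`, neutral at every atom. I go through the bonds. N8-O4 forms. N5-H4 forms. O4-H4 breaks. The reacting atoms N5, O3, N8, O4 and H4 make a ring of five atoms at the transition state.

Now the forecast. The forecaster pictured the oxygen of partner B going to N8 while the proton passes to N5 in the same motion. The forecaster reasoned that partner B is a weak nucleophile and a weak acid, so the barrier should not be tiny. The forecaster argued that the change from a charged chain to a neutral product would release much energy, and that this would push the barrier down. For the new nitrogen-oxygen bond it expected a distance that would still be long, since the forecaster thought heavy-atom bonding would trail the proton. The breaking bond of partner B should be stretched only a little, it reasoned, because N5 would be basic and would take the proton across a short bridge. From these two lengths the forecaster concluded that the saddle point would lie midway along the path.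

I turn to the optimised saddle point, one bond at a time. The heavy-atom contact comes out with an N8-O4 distance of 2.13 Å at the transition state. On that contact: the forecast of 1.85 Å for N8-O4 was 0.28 Å too short. Next the proton's old bond. It starts from an O4-H4 distance of 0.98 Å at the reactant end of the path. The saddle point has an O4-H4 distance of 1.29 Å at the transition state. The forecast of 1.15 Å for O4-H4 was 0.14 Å too short, which counts as a hit. On the other side of the proton I find an N5-H4 distance of 1.24 Å.

How high is the climb? A convention is needed: unless something else is named, an energy here is an electronic energy at ωB97M-V/def2-TZVP on geometries from B3LYP-D3(BJ)/def2-SVP in the gas phase, and a barrier is counted from the complex of the two partners. The calculation gives a barrier of 27.6 kcal/mol in electronic energy above the complex of the two partners at ωB97M-V/def2-TZVP//B3LYP-D3(BJ)/def2-SVP in the gas phase. As for the height, the blind forecast of 22.0 kcal/mol for the barrier in electronic energy above the complex of the two partners at ωB97M-V/def2-TZVP//B3LYP-D3(BJ)/def2-SVP in the gas phase was 5.6 kcal/mol too low.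

How far have the bonds come? A word on terms: by bond order is meant the Wiberg bond order in the IAO basis, by charge the IAO charge, at B3LYP-D3(BJ)/def2-SVP. For the new heavy-atom bond, N8-O4 has covered 37% of the way to its product bond order at the transition state. For the proton, N5-H4 has covered 52% of the way to its product bond order, and O4-H4 has covered 50% of the way to its product bond order. Over the set, the three forming and breaking bonds have made 47% of their change in bond order on average. Where on the path does that put the saddle point: the blind forecast that the transition state would be central holds: the saddle point is central.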